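`CC[C:1]#[N+:3][O-:5].CC/[CH:9]=[CH:7]/C>>CC[C:1]1=[N:3][O:5][C@H:7](C)[C@H:9]1CC`

`CC[C:1]#[N+:3][O-:5].C/[CH:7]=[CH:9]/[N+](=O)[O-]>>CC[C:1]1=[N:3][O:5][C@H:7](C)[C@H:9]1[N+](=O)[O-]`

One class holds both reactions shown: taken from left to right as drawn, either one is a 1,3-dipolar cycloaddition of a nitrile oxide to an alkene.

The single change between the two reactions is the group on C9: an ethyl group in the ethyl member, a nitro group in the nitro member. The left-hand side of each reaction holds two molecules. One is the nitrile oxide, with a C1-N3 triple bond, a positive formal charge on N3 and a negative formal charge on O5. The other is an alkene with a C9-C7 double bond and a methyl group on C7. The right-hand side holds one molecule, built on a five-membered ring of C1, N3, O5, C7 and C9. Two bonds form in both members: C1-C9 and O5-C7. C1-N3 drops to a double bond and C9-C7 drops to a single bond, and the formal charges on N3 and O5 are gone. C7 and C9 are drawn as stereocentres on the right-hand side. The changed group stands directly on C9, an atom whose bonds change: on the left-hand side it is attached to a carbon of the double bond, and on the right-hand side to the ring carbon bonded to C1 and C7.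

Either member's reaction energy is a difference between the separate, relaxed molecules of the two sides: right-hand side less left-hand side; the reaction energies compared are electronic ones, for the gas phase; which member has the lower, that is the more negative, reaction energy is said only for differences above 1.0 kcal/mol; structures are not part of the comparison: reactants and products are those optimised at B3LYP-D3(BJ)/def2-SVP for both levels.

The reaction energies at B3LYP-D3(BJ)/def2-SVP are -44.2 kcal/mol (the ethyl member) and -42.2 kcal/mol (the nitro member): a difference of 2.0 kcal/mol, and the ethyl member lies lower.

The ethyl member's reaction energy at ωB97M-V/def2-TZVP amounts to -50.4 kcal/mol, the nitro member's to -47.7 kcal/mol: the ethyl member is lower in reaction energy by 2.7 kcal/mol.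

On paper, the nitro member's reaction forwards and the ethyl member's backwards add up to an exchange, whose energy is the nitro member's reaction energy less the ethyl member's.

The shifts from B3LYP-D3(BJ)/def2-SVP to ωB97M-V/def2-TZVP are -6.2 kcal/mol (the ethyl member) and -5.5 kcal/mol (the nitro member); the difference was +2.0 kcal/mol and becomes +2.7 kcal/mol: a change of 0.7 kcal/mol.

In this class, where 935 pairs of 1,017 reactions are counted, 0.5 kcal/mol is the median size of a difference's change, 7.1 kcal/mol that of a reaction energy's shift; in eight pairs out of ten the change is 1.1 kcal/mol or less; ranking is possible at B3LYP-D3(BJ)/def2-SVP for 676 pairs: at ωB97M-V/def2-TZVP the ranking comes out the same in 588, opposite in none, too close to call in 88; this pair is one of the pairs counted for the class.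

If a pair is a new one of this class, the difference at ωB97M-V/def2-TZVP can be put equal to the one at B3LYP-D3(BJ)/def2-SVP, a rule that is off by 1.1 kcal/mol or less eight times out of ten; the lower member stays the lower in 588 of 676 pairs that can be ranked; a difference changes by 0.5 kcal/mol in the median, a reaction energy on its own shifts by 7.1 kcal/mol: at least twice as much; the counts compare one setting with the other and give no verdict on either level.

This pair's own difference changes by 0.7 kcal/mol between the two settings, within the rule's 1.1 kcal/mol; and the ethyl member keeps the lower reaction energy from B3LYP-D3(BJ)/def2-SVP to ωB97M-V/def2-TZVP.

How often such an estimate holds was counted on some computed cases of the class; for further cases it may hold less often.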